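The step as drawn: `c1(-n2c([c:4]c(CC(=O)OC)n2)OC[CH:8]=[CH2:5])nc2c(cccc2)[nH]1>>[nH]1c(nc2c1cccc2)-n1c2[c:4](c(n1)CC(OC)=O)[CH2:5][CH:8]CO2`. C4 belongs to a five-membered ring with two neighbouring nitrogens. It carries no hydrogen, and the open valence sits on it. One ring neighbour of C4 bears the allyloxy oxygen; the other bears a methylene group with the methyl ester. The benzimidazolyl group stands on the ring nitrogen next to the oxygen-bearing carbon. In the allyl group, C8 is joined to the methylene next to oxygen and C5 is the terminal alkene carbon. The drawing shows an attack of an aryl radical on an allyl group that closes a six-membered ring. Comparing the two drawings, C5-C4 forms, C5-C8 drops to a single bond, and the open valence appears on C8 in the product. The drawings alone leave the saddle point open. What has to be known? How close are C5 and C4 there, and has C5-C8 stretched at all? The alkene bond needs a baseline: C5-C8 at 1.32 Å at the start of the path. The optimised saddle point has C5-C4 at 2.43 Å in the transition structure and C5-C8 at 1.34 Å in the transition structure. Set beside these stands the closed ring, with C5-C4 at 1.50 Å in the path's last minimum and C5-C8 at 1.49 Å at the path's product end. What is the barrier, then? For that question, the zero is the path's first minimum, in gas-phase free energy (298 K and 1 atm, low modes treated after Grimme). The energies and structures were produced by OrbMol v2, a neural network potential. This ring closure faces a 3.2 kcal/mol barrier. And where does the step finish? The calculation gives a -45.2 kcal/mol reaction energy from one end of the path to the other. One starting conformer stands behind the barrier. The potential approximates ωB97M-V in def2-TZVPD.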